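`O=[S:7]1(=O)[CH2:1][CH:9]=[C:2](c2ncco2)[C@@H:6]1c1ccccc1>>O=[S:7]=O.c1ccc(/[CH:6]=[C:2](/c2ncco2)[CH:9]=[CH2:1])cc1`

`N#CC[C:2]1=[CH:9][CH2:1][S:7](=O)(=O)[C@@H:6]1c1ccccc1>>N#CC/[C:2]([CH:9]=[CH2:1])=[CH:6]/c1ccccc1.O=[S:7]=O`

As drawn, from left to right, either reaction is a cheletropic loss of sulfur dioxide from a 3-sulfolene to a diene.

The ring is the same in both reactions: five atoms, running S7, C1, C9, C2, C6 and back to S7. S7 carries two oxygens, C1 is a methylene, C9 bears one hydrogen and is double-bonded to C2, and C6 bears one hydrogen and a phenyl group. C1-S7 breaks and C6-S7 breaks, which opens the ring on both sides of sulfur and releases S7 with its two oxygens as sulfur dioxide. The four ring carbons change their bonding in the same step: C1-C9 rises to a double bond, C2-C6 rises to a double bond and C9-C2 drops to a single bond. No atoms that were apart become bonded.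

The one group that changes stands on C2. In the oxazol-2-yl member it is a five-membered oxazole ring, joined through the carbon between its oxygen and its nitrogen. In the cyanomethyl member it is a methylene carrying a cyano group. C2 holds no bond to sulfur. It trades its double bond to C9 for a double bond to C6, and it stands next to C6, one of the two carbons that lose their bond to S7. Each member gives sulfur dioxide and a diene: C2 carries the changed group and a vinyl unit made of C9 and C1, and it is double-bonded to C6, which keeps the phenyl group.

The level and the medium stay the same throughout: B3LYP-D3(BJ)/def2-SVP, in the gas phase; no structure is optimised anew for the other kind of energy: geometries and harmonic frequencies are those of B3LYP-D3(BJ)/def2-SVP; both members' barriers are counted from the reactant at its lowest located minimum; which barrier is the lower is said only for gaps over 1.0 kcal/mol; to get the zero-point-corrected energy, the harmonic vibrations' zero-point energy is added to the electronic energy.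

The barriers in electronic energy are 19.1 kcal/mol for the oxazol-2-yl member and 21.2 kcal/mol for the cyanomethyl member, a gap of 2.1 kcal/mol with the oxazol-2-yl member as the lower.

The oxazol-2-yl member comes to a barrier of 17.2 kcal/mol in the zero-point-corrected energy, the cyanomethyl member to one of 19.0 kcal/mol; the oxazol-2-yl member's is the lower by 1.8 kcal/mol.

From electronic energy to the zero-point-corrected energy the oxazol-2-yl member's barrier moves by -1.9 kcal/mol and the cyanomethyl member's by -2.2 kcal/mol; the gap, the cyanomethyl member's barrier less the oxazol-2-yl member's, goes from +2.1 kcal/mol to +1.8 kcal/mol: a move of 0.3 kcal/mol.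

Across 397 counted pairs of 293 reactions in this class, the sizes of the moves have these medians: 1.9 kcal/mol for a barrier, 0.2 kcal/mol for a gap; for eight of ten gaps the move is 0.3 kcal/mol or less; of the 225 pairs whose gap is called in electronic energy, the order is kept in the zero-point-corrected energy by 211, turned round by none and too close to call for 14; this pair is among those counted.

If a further pair of this class is in question, the gap in electronic energy carries over to the zero-point-corrected energy as it is, within 0.3 kcal/mol in eight cases of ten; against a gap's 0.2 kcal/mol, a barrier's own median move is 1.9 kcal/mol: twice as much or more; how true the harmonic treatment is lies outside these numbers.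

Here the gap moves by 0.3 kcal/mol and so lies within the 0.3 kcal/mol that eight of ten keep; the pair's order holds: the oxazol-2-yl member has the lower barrier in electronic energy and in the zero-point-corrected energy.

How often such an estimate holds was counted on some computed cases of the class; for further cases it may hold less often.

Outside that comparison, on the same geometries, the more reliable ωB97M-V/def2-TZVP gives electronic barriers of 34.0 kcal/mol for the oxazol-2-yl member and 35.9 kcal/mol for the cyanomethyl member.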